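The propyl member: `CCC/[C:6](=[N:1]\C)[O:4][c:9]1ccccc1>>CCC[C:6]([N:1](C)[c:9]1ccccc1)=[O:4]`

The 1,3-dioxolan-2-yl member: `C/[N:1]=[C:6](\C1OCCO1)[O:4][c:9]1ccccc1>>C[N:1]([C:6](C1OCCO1)=[O:4])[c:9]1ccccc1`

Taken from left to right as drawn, the one reaction is a Chapman rearrangement and so is the other.

Same frame in both members: a phenyl ring attached through C9, a methyl group on N1, and a carbon C6 bonded to both N1 and O4. On the left-hand side of each reaction, C6 has a double bond to N1 and a single bond to O4, and O4 carries the phenyl ring through C9. On the right-hand side, O4 is a terminal oxygen doubly bonded to C6, and N1 has three single bonds: to C6, to its methyl group and to C9. So, bond by bond: C9-N1 forms and C9-O4 breaks. O4-C6 rises to a double bond, and C6-N1 drops to a single bond. Those changes are common to the propyl member and the 1,3-dioxolan-2-yl member.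

The one group that differs is the substituent on C6. In the propyl member it is a straight three-carbon chain, attached through its terminal methylene carbon. In the 1,3-dioxolan-2-yl member it is a saturated five-membered ring of three carbons and two oxygens, attached through the ring carbon between the two oxygens. On each side that group sits directly on C6, an atom whose bonds change. C9 is separated from C6 by O4 on the left and by N1 on the right.

The four numbers rest on the structures optimised in the gas phase; either member's reaction energy is a difference between the reactant and the product, each at its lowest located minimum: right-hand side less left-hand side; two reaction energies within 1.0 kcal/mol of each other are too close to call; otherwise the more negative one is named as the lower; what is compared throughout is the electronic reaction energy at B3LYP-D3(BJ)/def2-SVP.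

The propyl member has a reaction energy of -21.9 kcal/mol in the gas phase, the 1,3-dioxolan-2-yl member one of -23.7 kcal/mol, so that the 1,3-dioxolan-2-yl member lies 1.8 kcal/mol lower.

In a conductor-like polarizable continuum model of acetonitrile, -22.9 kcal/mol is computed as the reaction energy of the propyl member, -24.0 kcal/mol as that of the 1,3-dioxolan-2-yl member; the difference comes to 1.1 kcal/mol, and the lower value belongs to the 1,3-dioxolan-2-yl member.

The 1,3-dioxolan-2-yl member's reaction energy less the propyl member's equals the energy of an exchange on paper, in which the 1,3-dioxolan-2-yl member's reaction runs forwards and the propyl member's backwards.

The step from the gas phase to the conductor-like model of acetonitrile changes the reaction energy of the propyl member by -1.0 kcal/mol and that of the 1,3-dioxolan-2-yl member by -0.3 kcal/mol; the difference between the two changes by 0.7 kcal/mol, from -1.8 kcal/mol to -1.1 kcal/mol.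

From 132 reactions of this class 178 pairs were formed and counted: a pair's difference changes by a median of 0.3 kcal/mol, against 1.3 kcal/mol for a reaction energy alone, both as sizes; in eight pairs out of ten the change is 0.9 kcal/mol or less; ranking is possible in the gas phase for 67 pairs: in the conductor-like model of acetonitrile the ranking comes out the same in 47, opposite in 1, too close to call in 19; this pair is part of that count.

For a pair of the class that was not counted, no correction is applied: the difference in the gas phase is taken over in the conductor-like model of acetonitrile, and eight times out of ten that misses by 0.9 kcal/mol or less; the lower member stays the lower in 47 of 67 pairs that can be ranked; for a single reaction energy the median shift is 1.3 kcal/mol, two times the difference's 0.3 kcal/mol or more; the counts compare one setting with the other and give no verdict on the continuum model.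

This pair: a change of 0.7 kcal/mol in the difference, within the 0.9 kcal/mol that covers eight pairs in ten; the ranking is the same both times: the 1,3-dioxolan-2-yl member lies lower in the gas phase and in the conductor-like model of acetonitrile.

How often such an estimate holds was counted on some computed cases of the class; for further cases it may hold less often.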